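`Fc1cc(F)cc(/[N:4]=[CH:7]/[C:3]2=[C:5]([CH3:9])CCC2)c1`

Look at the two bonds in this reaction, H9-N4 to be made and H9-C9 to be broken: `Fc1cc(F)cc(/[N:4]=[CH:7]/[C:3]2=[C:5]([CH3:9])CCC2)c1>>Fc1cc(F)cc([NH:4]/[CH:7]=[C:3]2/CCC[C:5]2=[CH2:9])c1`. The step drawn here, read from left to right, is a [1,5] sigmatropic shift of hydrogen from a methyl group, cis to the imine carbon and facing the lone pair of nitrogen, to the nitrogen of a 1-azadiene, giving a dienamine.

What do you have on the left? The reactant is `[CH3:9][C:5]1=[C:3](/[CH:7]=[N:4]/c2cc(F)cc(F)c2)CCC1`, and the place to begin reading it is the nitrogen. N4 carries a phenyl ring with a fluorine atom at each of its two meta positions, and a double bond joins it to C7. C7 bears one hydrogen and is bonded to C3. Where does C3 lead you? Into a ring of five carbon atoms: C3 and C5 are its two doubly bonded members, and the other three are methylene groups. C5 carries the methyl carbon C9, and H9 is one of the three hydrogens on C9.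

What happens along the chain that runs from N4 to C9? H9 passes from C9 to N4, and the bonds between those two atoms change their pattern. C7-N4 drops to a single bond, C3-C7 rises to a double bond, C5-C3 drops to a single bond, and C9-C5 rises to a double bond.

What is new in the product, `[CH2:9]=[C:5]1CCC/[C:3]1=[CH:7]/[NH:4]c1cc(F)cc(F)c1`? N4 now holds the former H9, C9 is a methylene end, and both double bonds at C3 and C5 lie outside the five-membered ring.

The two barriers told here count from the reactant at its lowest located minimum; in this class one molecule passes through the saddle point; all at B3LYP-D3(BJ)/def2-SVP, geometries and harmonic frequencies too, as an ideal gas at 298.15 K and 1 atm. Three terms lead from the electronic barrier to the free energy of activation: zero-point energy, thermal enthalpy, and minus the temperature times the entropy, each as a change. -1.8 kcal/mol: that is the correction of this step, whose barrier is 28.7 kcal/mol in electronic energy and 26.9 kcal/mol in free energy. With 193 of the class's steps counted the median correction is -1.8 kcal/mol; four in five range from -2.2 kcal/mol to -1.2 kcal/mol; the step told here lies inside that range. Take 1.8 kcal/mol off a further step's electronic barrier to estimate its barrier in free energy; of the class's counted steps at least four in five lay within the margin, 0.6 kcal/mol. On this step the rule predicts 26.9 kcal/mol, the calculation finds 26.9 kcal/mol, 0.0 kcal/mol away, inside the margin.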